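Partner A is `C=C[N:9]=[N+:1]=[N-:5]`, which bears N1, N5 and N9, and partner B is `C[C:7](C)=[CH:2]C=O`, which bears C2 and C7. In partner A the three nitrogen atoms form an open chain: N9 carries a vinyl group, N1 is the central atom with the formal positive charge, and N5 is the terminal atom with the formal negative charge. In partner B the carbon-carbon double bond C2-C7 has two methyl groups on C7, while C2 bears one hydrogen and the aldehyde group. The product is a ring of five atoms in which N9 is joined to C2 and N5 to C7. Two new bonds are needed, then: N9-C2 forms and N5-C7 forms, while C2-C7 and N9-N1 each drop to a single bond. The reacting atoms make up a ring of five at the transition state, with the aldehyde carbonyl group s-trans to the C2-C7 double bond. How close have the two pairs of atoms come there? In the optimised saddle point, N5-C7 at the transition state, 2.05 Å, is shorter than N9-C2, 2.15 Å. For reference, the finished ring has N9-C2 at 1.46 Å at the product end of the path and N5-C7 at 1.49 Å. How much bonding do these distances carry? For what comes next, the charges are IAO charges and the bond orders are of Wiberg's kind, in the IAO basis, at B3LYP-D3(BJ)/def2-SVP. The analysis yields an N9-C2 bond order of 0.31 at the transition state and an N5-C7 bond order of 0.40. The old multiple bonds are described by a C2-C7 bond order of 1.40 and an N9-N1 bond order of 1.40. Where between the two ends does this point lie? By the bond orders, on average the two forming bonds stand at 37% of their change in bond order, and the transition state is early. Does the ring close in one event? According to the computed path, the path has a single stage, with a synchronicity of 0.86 at the transition state. Which partner passes electrons to the other? Among the frontier orbitals, the gap from the HOMO of partner A to the LUMO of partner B at B3LYP-D3(BJ)/def2-SVP, 5.1 eV, is smaller than the gap from the HOMO of partner B to the LUMO of partner A at B3LYP-D3(BJ)/def2-SVP, 5.6 eV. In the population analysis, partner A has taken up 0.05 e of charge at the transition state. The energies remain, and for them the level is ωB97X-D/def2-SVP//B3LYP-D3(BJ)/def2-SVP in the gas phase and the energies are given in electronic energy, unless something else is named; a barrier is counted from the complex of the two partners. How high is the climb? The calculation gives a barrier in electronic energy above the complex of the two partners at ωB97X-D/def2-SVP//B3LYP-D3(BJ)/def2-SVP in the gas phase that comes to 25.2 kcal/mol. Where does the step end? The ring closure comes with a -24.1 kcal/mol reaction energy in electronic energy between the minima at the two ends of the path at ωB97X-D/def2-SVP//B3LYP-D3(BJ)/def2-SVP in the gas phase.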